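How far along its path does the saddle point of this step lie, and does the step go with others of its kind?

Let us begin at the reactant end of the path, before any bond has started to change. The reaction as drawn runs `COC(=O)[C:3]1=[C:6](OC(C)(C)C)[O:8][C:5](=[O:2])[C:7]1=[O:4]>>COC(=O)[C:3]([C:6](OC(C)(C)C)=[O:8])=[C:7]=[O:4].[C-:5]#[O+:2]`. The step drawn here, read from left to right, is a loss of carbon monoxide from a furan-2,3-dione to an alpha-oxoketene.

The reactant, `COC(=O)[C:3]1=[C:6](OC(C)(C)C)[O:8][C:5](=[O:2])[C:7]1=[O:4]`, is one molecule built on a five-membered ring, and the ring atoms, in order, are C3, C6, O8, C5 and C7. Walk round that ring with me. C3 and C6 are joined by a carbon-carbon double bond. Outside the ring, C3 bears a methyl ester group, and C6 bears a tert-butoxy group, attached through its oxygen. So C6 holds two oxygens, the one of the tert-butoxy group and the ring oxygen O8. From O8 the ring goes on to C5, a carbonyl carbon with its oxygen O2. C5 has a single bond to C7, a second carbonyl carbon, with its oxygen O4, and C7 closes the ring back to C3. The two carbonyl carbons are therefore neighbours, and C5 has three partners in all: O8, O2 and C7.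

Now read across to the other side of the arrow. Two molecules stand there, `COC(=O)[C:3](=[C:7]=[O:4])[C:6](=[O:8])OC(C)(C)C` and `[C-:5]#[O+:2]`. The second of these is carbon monoxide, made of C5 and O2. To set it free, two bonds must go: O8-C5 breaks, and C5-C7 breaks. No bond forms between atoms that were apart in the reactant. The remaining changes are changes of bond order along the atoms that stay behind, and at the departing pair. C5-O2 rises to a triple bond. O8-C6 rises to a double bond, which turns O8 into the carbonyl oxygen of a tert-butyl ester group on C6. C3-C6 drops to a single bond. C7-C3 rises to a double bond, and C3, C7 and O4 then make up the ketene unit. The ring is gone, and C3 now bears the methyl ester group, the tert-butyl ester group and the ketene carbon C7.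

Counted from the minimum at the reactant end of the path, the energies are electronic, at B3LYP-D3(BJ)/def2-SVP in the gas phase; how far a bond has come is measured by the share made of its change in Wiberg bond order from end to end of the path. The step has a barrier of 21.1 kcal/mol and a reaction energy of +7.5 kcal/mol. At the saddle point O8-C5 measures 2.06 Å (bond order 0.24) and C5-C7 measures 2.05 Å (bond order 0.38). There the two breaking bonds have come 66% of their way on the mean; in its class, 158 steps computed alike, the median is 69% and eight of ten lie between 65% and 74%: this step lies at the lower edge of that span, within a point of its end. Cut in two at their median reaction energy, +18.8 kcal/mol, these steps part so: the less uphill half has its saddle points at a median of 67%, the other half at 72%: in this class the bonds have come less far at the saddle points of the less uphill steps; this step is of the less uphill half. Beside two other classes computed alike, from the most downhill on, each with its median reaction energy and the median of how far the bonds have come at its saddle points: 222 steps of the kind a diimide reduction of an alkene: -71.4 kcal/mol, 21%; 43 steps of the kind a retro-Diels-Alder loss of an alkene from a bicyclooctadiene to an arene: -10.3 kcal/mol, 50%; this step's own class, 158 steps: +18.8 kcal/mol, 69%. In 78 of every 100 steps of this step's class the bond that stands in O8-C5's place is further along at the saddle point than the one in C5-C7's, in 0 the other way round; in 22 the two are level or no call can be made; in this step O8-C5 is the further along. On a next step of this step's class allow for 5 points to either side of the class's median: eight of ten or more of its steps lie within that; less far the less uphill that next step is.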